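Look at the labels in `COC(=O)C[N+:7](=[CH2:9])[O-:1].Fc1ccc([C:8]#[CH:6])cc1>>COC(=O)C[N:7]1[CH2:9][CH:6]=[C:8](c2ccc(F)cc2)[O:1]1`: C9-C6 and O1-C8 are the two bonds you have to make. And what has to break? As drawn, no bond is lost outright: C9-N7 drops to a single bond, and C6-C8 is drawn triple on the left and double on the right. What do you end up with? Read the product: N7, C9, C6, C8 and O1 make a ring of five atoms. The ester side chain stays on N7, and the fluorophenyl group stays on C8, which now carries O1. C6 keeps its hydrogen and is bonded to C9.

The step drawn here, read from left to right, is a 1,3-dipolar cycloaddition of a nitrone to an alkyne.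

Where do the structures come from? The saddle point and the minima on both sides were optimised at B3LYP-D3(BJ)/def2-SVP, and at the saddle point the reacting atoms form a ring of five atoms. Every other level you meet today is a single point on those geometries. Two questions are open. How high is the barrier at each level? And how far does each number stand from the one at the optimisation's own level?

What follows is electronic energy at B3LYP-D3(BJ)/def2-SVP in the gas phase, with each barrier counted from the separated molecules, wherever nothing else is named. Your starting number is a 3.1 kcal/mol barrier above the separated molecules, in electronic energy at B3LYP-D3(BJ)/def2-SVP in the gas phase. Now take the single points, one functional after another. The opening entry is an 11.8 kcal/mol barrier above the separated molecules, in electronic energy at B3LYP/6-31G(d)//B3LYP-D3(BJ)/def2-SVP in the gas phase. Next comes a 5.0 kcal/mol barrier above the separated molecules, in electronic energy at M06-2X/6-31G(d)//B3LYP-D3(BJ)/def2-SVP in the gas phase. Beside it you write a 10.3 kcal/mol barrier above the separated molecules, in electronic energy at M06-2X/def2-TZVP//B3LYP-D3(BJ)/def2-SVP in the gas phase. The third functional starts with a 9.5 kcal/mol barrier above the separated molecules, in electronic energy at ωB97X-D/6-311+G(d,p)//B3LYP-D3(BJ)/def2-SVP in the gas phase. Its second entry is an 11.5 kcal/mol barrier above the separated molecules, in electronic energy at ωB97X-D/def2-TZVP//B3LYP-D3(BJ)/def2-SVP in the gas phase.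

What about the far end of the path? Run through the same series for the product. You start from a -56.3 kcal/mol reaction energy between the separate, relaxed molecules of the two sides, in electronic energy at B3LYP-D3(BJ)/def2-SVP in the gas phase. The single points then give a -49.0 kcal/mol reaction energy between the separate, relaxed molecules of the two sides, in electronic energy at B3LYP/6-31G(d)//B3LYP-D3(BJ)/def2-SVP in the gas phase. After that you have a -63.3 kcal/mol reaction energy between the separate, relaxed molecules of the two sides, in electronic energy at M06-2X/6-31G(d)//B3LYP-D3(BJ)/def2-SVP in the gas phase. Then stands a -53.7 kcal/mol reaction energy between the separate, relaxed molecules of the two sides, in electronic energy at M06-2X/def2-TZVP//B3LYP-D3(BJ)/def2-SVP in the gas phase. The third functional contributes a -54.0 kcal/mol reaction energy between the separate, relaxed molecules of the two sides, in electronic energy at ωB97X-D/6-311+G(d,p)//B3LYP-D3(BJ)/def2-SVP in the gas phase. Its second entry is a -53.0 kcal/mol reaction energy between the separate, relaxed molecules of the two sides, in electronic energy at ωB97X-D/def2-TZVP//B3LYP-D3(BJ)/def2-SVP in the gas phase.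

Back to the saddle point, and to the second question. How large is each shift? Keep the order you have just used. To begin, in electronic energy in the gas phase, the change from B3LYP-D3(BJ)/def2-SVP to B3LYP/6-31G(d)//B3LYP-D3(BJ)/def2-SVP raises the barrier, counted from the separated molecules, by 8.7 kcal/mol. Next, in electronic energy in the gas phase, the change from B3LYP-D3(BJ)/def2-SVP to M06-2X/6-31G(d)//B3LYP-D3(BJ)/def2-SVP raises the barrier, counted from the separated molecules, by 1.9 kcal/mol. Then, in electronic energy in the gas phase, the change from B3LYP-D3(BJ)/def2-SVP to M06-2X/def2-TZVP//B3LYP-D3(BJ)/def2-SVP raises the barrier, counted from the separated molecules, by 7.2 kcal/mol. With the third functional, in electronic energy in the gas phase, the change from B3LYP-D3(BJ)/def2-SVP to ωB97X-D/6-311+G(d,p)//B3LYP-D3(BJ)/def2-SVP raises the barrier, counted from the separated molecules, by 6.4 kcal/mol. And to close the series, in electronic energy in the gas phase, the change from B3LYP-D3(BJ)/def2-SVP to ωB97X-D/def2-TZVP//B3LYP-D3(BJ)/def2-SVP raises the barrier, counted from the separated molecules, by 8.4 kcal/mol.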